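Here is the step as drawn, `C[N:4]1C(=O)NC[CH:1]=[CH:5]1>>C[N@@+:4]12C(=O)NC[C@@H:1]1[CH-:5]2`, and you start with the groups at its reacting atoms: a methyl group and a carbonyl carbon on N4, a methylene group and one hydrogen on C1, one hydrogen on C5. The steps of one class all share one pattern of changing bonds between the same elements; in this step a carbon-nitrogen bond forms and a carbon-carbon double bond becomes a single bond; the members are steps that start from one molecule, taken from a public data set and computed anew. Membership goes by the changing bonds and by which of them share an atom, not by what else the molecule bears; the largest member has 10 non-hydrogen atoms. What is the starting molecule? It is a six-membered ring, a cyclic urea: the carbonyl carbon stands between N4 and a second nitrogen, which bears one hydrogen, and the methylene carbon links that nitrogen to C1. The ring's one carbon-carbon double bond joins C1 and C5, and C5 is the alkene carbon bonded to N4. Which bond is new? N4-C1 forms, between N4 and the other end of that double bond, and C1-C5 drops to a single bond. What do you have in the product? N4-C1 closes a three-membered ring of N4, C1 and C5, fused to a five-membered ring that holds the carbonyl carbon, the second nitrogen and the methylene carbon. Where are the charges? N4 bears four bonds to carbon and a formal positive charge, and C5 bears one hydrogen and a formal negative charge. N4 and C1 are both drawn as stereocentres. The two barriers are taken from the minimum at the reactant end of the path; one level serves throughout, B3LYP-D3(BJ)/def2-SVP in the gas phase, for geometries and harmonic frequencies too; in this class one molecule passes through the saddle point. The energy that vibrations keep at absolute zero, the zero-point energy, differs between starting point and saddle point: that difference is added to the electronic barrier. -2.1 kcal/mol: that is the correction of this step, whose barrier is 92.3 kcal/mol in electronic energy and 90.2 kcal/mol with zero-point energy. 77 steps of the class are counted: their median correction is -2.0 kcal/mol, and four of five run from -2.7 kcal/mol to -1.3 kcal/mol; this step's correction lies inside that range. With only the electronic barrier of a further step in hand: take off 2.0 kcal/mol, keep 0.7 kcal/mol as margin; at least four of five counted steps lay inside. Here: 90.3 kcal/mol with the median correction, 90.2 kcal/mol by the calculation: 0.1 kcal/mol apart, inside the margin.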